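The bonds that have to be made in `CC(C)/[CH:1]=[S+:6]/[O-:2].CCC[C:9]#[C:5]C>>CCC[C:9]1=[C:5](C)[C@H:1](C(C)C)[S:6][O:2]1` are C1-C5 and O2-C9. None has to be broken outright: C1-S6 drops to a single bond and C5-C9 drops to a double bond, while S6-O2 is drawn single on both sides.

Take the two partners in turn. In `CC(C)/[CH:1]=[S+:6]/[O-:2]`, C1 carries one hydrogen and an isopropyl group and is doubly bonded to S6. S6 bears a formal positive charge and holds O2, which bears a formal negative charge. The chain C1, S6, O2 has three atoms, and its two ends, C1 and O2, are the atoms that take up the new bonds. In `C[C:5]#[C:9]CCC` the triple bond lies between C5, which carries a methyl group, and C9, which carries a propyl chain. These two carbons are the other pair that takes up the new bonds. The drawn product fixes the pairing: C1 goes to the methyl-bearing C5, and O2 goes to the propyl-bearing C9.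

Reading round the drawn product `CCC[C:9]1=[C:5](C)[C@H:1](C(C)C)[S:6][O:2]1`, the ring runs C9, C5, C1, S6, O2 and back to C9, five atoms in all. C5-C9 is the ring's double bond, with the methyl group on C5 and the propyl chain on C9. C1 has four single bonds, to its hydrogen, the isopropyl group, C5 and S6, and is drawn with a defined configuration. S6 and O2 carry no formal charge in the product. C1-C5 and O2-C9 form in the same step, which leads from the complex of the two partners to this ring. How high is the barrier of that step?

Each number in a solvent rests on single points at the gas-phase geometries, in electronic energy at B3LYP-D3(BJ)/def2-SVP, and is set against the gas phase; the barrier is counted from the complex of the two partners; up to 0.5 kcal/mol counts as about the same. At the saddle point the reacting atoms C1, C5, C9, O2 and S6 form a ring of five atoms. The calculation gives a barrier of 20.7 kcal/mol in the gas phase. For acetonitrile, the conductor-like model raises the barrier by 1.3 kcal/mol; SMD raises it by 1.2 kcal/mol. For toluene, the conductor-like model raises the barrier by 0.7 kcal/mol; SMD raises it by 0.5 kcal/mol: the second counts as about the same as in the gas phase. Of the two solvents in the conductor-like model, acetonitrile gives the higher barrier, by 0.6 kcal/mol. Charges are IAO charges. The labelled atoms are the isopropyl-bearing carbon C1 with S6 and O2 attached, and the triple-bond carbons C5 and C9; at them C1-C5 and O2-C9 form, C1-S6 drops to a single bond and C5-C9 drops to a double bond, with S6-O2 drawn single on both sides. At the transition state the labelled atoms bear 0.40 e less charge, signs aside, than at the reactant end of the path. Of every 100 steps computed alike whose labelled atoms bear over 0.10 e less charge, signs aside, at the transition state, acetonitrile in the conductor-like model lowers the barrier in 31, leaves it about the same in 35 and raises it in 34: this step is one of the 34 with the higher barrier; in SMD acetonitrile raises this step's barrier.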